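In `C[C:6]#[N+:7][N-:8][C:2](c1cc(F)cc(F)c1)=[O:1]>>C[c:6]1[n:7][n:8][c:2](-c2cc(F)cc(F)c2)[o:1]1` one bond has to be made, C6-O1, and none has to be broken. As drawn, from left to right, this step is a ring closure of an N-acyl nitrile imine to a 1,3,4-oxadiazole. The molecule on the left is an open chain with formal charges on two adjacent nitrogen atoms: N7 carries the positive charge and N8 the negative one. C6 is joined to N7 by a triple bond and bears a methyl group. N8 is bonded to C2, the carbon of a carbonyl group whose oxygen is O1. C2 also bears a phenyl ring with a fluorine atom at each of its two meta positions. N7 and N8 bear no substituent. The molecule on the right is a neutral five-membered ring of O1, C2, N8, N7 and C6. The new bond C6-O1 closes this ring, and O1 is now a ring oxygen with two carbon neighbours, C2 and C6. C6 has two neighbours on the left, the methyl carbon and N7, and three on the right, where O1 joins them. With the ring drawn in one Kekulé form, C2-O1 drops to a single bond, N8-C2 rises to a double bond, and C6-N7 drops to a double bond. One set of geometries, optimised at B3LYP-D3(BJ)/def2-SVP, serves both levels; a reaction energy is the difference between the reactant and the product, each at its lowest located minimum; the energies are electronic, in the gas phase. The reaction energy of this step is -30.5 kcal/mol at B3LYP/def2-SVP, -31.0 kcal/mol at B3LYP-D3(BJ)/def2-SVP; that is a shift of -0.5 kcal/mol. In this class, with 134 steps counted, the median shift is -0.9 kcal/mol and eight of ten fall between -1.0 kcal/mol and -0.5 kcal/mol; this step, one of those counted, lies at the upper end of that span. With a further step of this class in hand, the reaction energy at B3LYP-D3(BJ)/def2-SVP is estimated as the one at B3LYP/def2-SVP less 0.9 kcal/mol; 0.4 kcal/mol is the margin, that span's farthest reach from its median; that margin is on the change of level alone. For this step the rule yields -30.5 kcal/mol less 0.9 kcal/mol, that is -31.4 kcal/mol; the value computed at B3LYP-D3(BJ)/def2-SVP is -31.0 kcal/mol; the difference, 0.4 kcal/mol, is inside the margin. B3LYP-D3(BJ)/def2-SVP puts this step's reaction energy too high: on the same geometries ωB97M-V/def2-TZVP gives -39.1 kcal/mol.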